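`C/[N:7]=[C:8](\C)[O:4][c:1]1ccccc1C(F)F>>C[N:7]([C:8](C)=[O:4])[c:1]1ccccc1C(F)F`

`CCC(=O)c1cccc[c:1]1[O:4]/[C:8](C)=[N:7]/C>>CCC(=O)c1cccc[c:1]1[N:7](C)[C:8](C)=[O:4]`

The two reactions shown share their class: either one, taken from left to right as drawn, is a Chapman rearrangement.

Same in both: a benzene ring whose C1 carries O4, with O4 bonded to C8. C8 bears a methyl group and is double-bonded to N7, and N7 bears a methyl group of its own. Each left-hand side is one molecule of that kind, with one extra substituent on the ring. Each right-hand side is again one molecule, an amide with the same atoms: N7 has three carbon neighbours, namely C1, C8 and its methyl carbon, and O4 is a carbonyl oxygen on C8. Read across, for both reactions: C1-N7 forms, C1-O4 breaks, O4-C8 rises to a double bond and C8-N7 drops to a single bond. The one group that differs stands on the ring carbon next to C1, on both sides of each reaction. In the difluoromethyl member it is the difluoromethyl group, a carbon bearing one hydrogen and two fluorine atoms. In the propanoyl member it is the propanoyl group, a carbonyl carbon bonded to the ring and bearing an ethyl group. Its attaching carbon, in either member, is two bonds from C1, three from O4 on the left-hand side and three from N7 on the right-hand side.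

Two reaction energies within 1.0 kcal/mol of each other are too close to call; otherwise the more negative one is named as the lower; the same structures, optimised at B3LYP-D3(BJ)/def2-SVP, are used for both kinds of energy, and the harmonic frequencies come from that level; only the kind of energy changes; level and medium stay B3LYP-D3(BJ)/def2-SVP and the gas phase; both reaction energies are defined alike: the difference between the reactant and the product, each at its lowest located minimum, with the left-hand side subtracted; zero-point correction means adding, for each molecule, the energy that its harmonic vibrations keep at absolute zero.

The reaction energies in electronic energy are -20.6 kcal/mol (the difluoromethyl member) and -19.5 kcal/mol (the propanoyl member): a difference of 1.1 kcal/mol, and the difluoromethyl member lies lower.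

In the zero-point-corrected energy, -20.1 kcal/mol is computed as the reaction energy of the difluoromethyl member, -18.8 kcal/mol as that of the propanoyl member; the two differ by 1.3 kcal/mol, with the difluoromethyl member the lower.

The difference, the propanoyl member's reaction energy less the difluoromethyl member's, is itself a reaction energy: that of a formal exchange, the propanoyl member's reaction run forwards and the difluoromethyl member's run backwards.

From electronic energy to the zero-point-corrected energy, +0.5 kcal/mol is the shift of the difluoromethyl member's reaction energy and +0.7 kcal/mol that of the propanoyl member's: the difference goes from +1.1 kcal/mol to +1.3 kcal/mol, a change of 0.2 kcal/mol.

In this class, where 178 pairs of 132 reactions are counted, a reaction energy shifts by 0.6 kcal/mol in the median, a difference by 0.1 kcal/mol (sizes only); eight in ten differences change by 0.2 kcal/mol at most; for the 67 pairs that can be ranked in electronic energy, the ranking in the zero-point-corrected energy is the same in 63, reversed in none and too close to call in 4; this pair is part of that count.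

For one more pair from the class, take the difference in the zero-point-corrected energy to be its value in electronic energy: within 0.2 kcal/mol of that value eight times out of ten; the lower member stays the lower in 63 of 67 pairs that can be ranked; the 0.1 kcal/mol of a difference compares with 0.6 kcal/mol for a reaction energy on its own: at least double; whether the harmonic treatment is right in itself, these counts do not say.

Held against that rule, this pair's difference changes by 0.2 kcal/mol, within the rule's 0.2 kcal/mol; the ranking is the same both times: the difluoromethyl member lies lower in electronic energy and in the zero-point-corrected energy.

How often such an estimate holds was counted on some computed cases of the class; for further cases it may hold less often.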